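One reactant, `COC(=O)C[N+:2](=[CH2:4])[O-:7]`, is built around N2, which carries a formal positive charge. Three neighbours sit on N2: O7, which carries a formal negative charge; C4, a methylene end joined to N2 by a double bond; and a methylene group that leads on to an ester group. The other reactant, `CNC(=O)[CH:6]=[CH2:8]`, has a double bond between C6 and C8. C6 bears the methylcarbamoyl group, and C8 is an unsubstituted methylene end. The reaction as drawn is `COC(=O)C[N+:2](=[CH2:4])[O-:7].CNC(=O)[CH:6]=[CH2:8]>>CNC(=O)[C@H:6]1[CH2:4][N:2](CC(=O)OC)[O:7][CH2:8]1`. As drawn, from left to right, this step is a 1,3-dipolar cycloaddition of a nitrone to an alkene.

Two bonds form, C4-C6 and O7-C8. C4 meets C6 and O7 meets C8, so the two reactants join at both ends. The chain O7, N2, C4 has three atoms, and the pair C6, C8 closes it. C4-N2 and C6-C8 each drop to a single bond. The product, `CNC(=O)[C@@H:6]1[CH2:8][O:7][N:2](CC(=O)OC)[CH2:4]1`, holds a ring of five atoms. In that ring N2 keeps the side chain with the ester group, O7 stands between N2 and C8, and C6 keeps the methylcarbamoyl group between C4 and C8. The transition state of this path is exo, with the methylcarbamoyl group as reference group, and has that group's carbonyl s-trans to the reacting C6-C8 double bond.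

Energies and bond orders now come in. The level is B3LYP-D3(BJ)/def2-SVP in the gas phase, the energies are given in electronic energy and a barrier is counted from the complex of the two partners, unless something else is named. Throughout, bond orders are Wiberg bond orders in the IAO basis. The pairs to watch are C4 with C6 and O7 with C8. 26% into the stretch of the path in which the bonds change, the electronic energy at B3LYP-D3(BJ)/def2-SVP in the gas phase stands at 9.6 kcal/mol above the complex of the two partners; C4-C6 is 2.57 Å long (bond order 0.11), O7-C8 is 2.33 Å long (0.14).

Where does the transition state lie? At the transition state the two forming bonds stand, on average, at 39% of their change in bond order; under 40% counts as early and over 60% as late, so it is early; the per cent of the stretch measures something else, the place on the way. How high is it? The calculation gives a barrier of 14.9 kcal/mol at B3LYP-D3(BJ)/def2-SVP in the gas phase, in electronic energy, above the complex of the two partners. Beside it stands a barrier of 17.2 kcal/mol at ωB97M-V/def2-TZVP//B3LYP-D3(BJ)/def2-SVP in the gas phase, in electronic energy, above the complex of the two partners.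

C4-C6 and O7-C8 are again the bonds to look at. 52% into the stretch of the path in which the bonds change, the electronic energy at B3LYP-D3(BJ)/def2-SVP in the gas phase stands at 14.9 kcal/mol above the complex of the two partners; C4-C6 is 2.22 Å long (bond order 0.37), O7-C8 is 2.05 Å long (0.39). The path goes on beyond the point at 52% of that stretch: the energy there is still 39.7 kcal/mol above the minimum at the product end of the path. The step has a reaction energy of -24.8 kcal/mol at B3LYP-D3(BJ)/def2-SVP in the gas phase, in electronic energy, between the minima at the two ends of the path.

Do O7-C8 and C4-C6 change together, or does one run ahead of the other? Along the path O7-C8 and C4-C6 change together, and along the path the bonds change in one stage. Bond by bond, O7-C8 is half changed at 59% of the stretch of the path in which the bonds change, and C4-C6 is half changed at 60% of that stretch.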